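The forecaster could see the two drawn structures, the list of bonds that change, the method and the medium; it could see no energy, no geometry and no bond order. The reactant `[O:5]=[C:7]1[NH:2]C[C:6](O)=[C:1]1O` is a five-membered lactam whose ring carbons C1 and C6 are joined by a double bond and each bear a hydroxyl group. In the product `[O:5]=[C:7]=[C:1](O)[C:6]1(O)C[NH:2]1` the nitrogen N2 sits in a three-membered ring with C6 and the methylene carbon, and C7 stands outside any ring, doubly bonded on paper both to O5 and to C1. Read as a labelled equation, `O[C:1]1=[C:6](O)C[NH:2][C:7]1=[O:5]>>O[C:1](=[C:7]=[O:5])[C:6]1(O)C[NH:2]1`, the step asks that N2-C6 forms and that N2-C7 breaks, nitrogen passing from one carbon to the other across C1.

From these drawings the forecaster reasoned that a planar, conjugated lactam is exchanged for a small ring carrying a cumulated carbonyl unit, and that the product should therefore lie well above the reactant. It reasoned that the hydroxyl group on C6 would make that carbon a poor target for the nitrogen lone pair, and that the conjugation of the amide and of the enediol would have to be given up. The forecaster thought that nothing in the molecule would relay a proton or a charge to ease the shift. The forecaster concluded that the transition state would be late. The new bond to C6 was expected to be a stretched single bond already, and the bond to C7 was expected to be long. The barrier was expected to be that of a demanding amide fragmentation.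

Geometry comes before energy. At the saddle point the reacting atoms form a ring of four atoms, and the optimised structure has an N2-C6 distance of 1.75 Å at the transition state. The forecast of 1.75 Å for N2-C6 came out exactly right, which counts as a hit. For the amide bond, which starts from an N2-C7 distance of 1.37 Å at the reactant end of the path, the same structure shows an N2-C7 distance of 1.76 Å at the transition state. On this second distance, the forecast of 2.05 Å for N2-C7 came out 0.29 Å too long.

How far has each bond come? A convention is needed here: the charges are IAO charges and the bond orders are of Wiberg's kind, in the IAO basis, at B3LYP-D3(BJ)/def2-SVP. In these terms N2-C6 has covered 60% of the way to its product bond order at the transition state, and N2-C7 has covered 53% of the way to its product bond order. On average the two forming and breaking bonds stand at 57% of their change in bond order. As to the position of the saddle point, the blind forecast that the transition state would be late does not hold: this is a central transition state. The path itself is simple: the path has a single stage, and along the path N2-C6 and N2-C7 change together.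

The energies remain, and their convention is stated once: unless something else is named, an energy here is an electronic energy at M06-2X/def2-TZVP on geometries from B3LYP-D3(BJ)/def2-SVP in the gas phase, and a barrier is counted from the minimum at the reactant end of the path. The calculation finds a reaction energy in electronic energy between the minima at the two ends of the path at M06-2X/def2-TZVP//B3LYP-D3(BJ)/def2-SVP in the gas phase that comes to 60.6 kcal/mol. The climb to the saddle point is a barrier in electronic energy above the minimum at the reactant end of the path at M06-2X/def2-TZVP//B3LYP-D3(BJ)/def2-SVP in the gas phase that comes to 82.1 kcal/mol. The blind forecast of 58.0 kcal/mol for the barrier in electronic energy above the minimum at the reactant end of the path at M06-2X/def2-TZVP//B3LYP-D3(BJ)/def2-SVP in the gas phase came out 24.1 kcal/mol too low.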